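The bonds to be made and broken can be read off the labelled reaction `C[B:1](C)[O:2][CH:5]=[CH2:6].C1CC([CH:8]=[O:9])C1>>C[B:1](C)[O:9][C@H:8](C1CCC1)[CH2:6][CH:5]=[O:2]`: C6-C8 and B1-O9 are new on the product side, and O2-B1 is gone. As drawn, from left to right, this step is an aldol addition of a boron enolate to an aldehyde over a ring of six in which boron passes from the enolate's oxygen to the aldehyde's. The left side holds two molecules. The enolate `[CH2:6]=[CH:5][O:2][B:1](C)C` has a boron atom, B1, that bears two methyl groups and is bound to O2; O2 stands on C5, which is joined by a double bond to the methylene end C6. The aldehyde `[O:9]=[CH:8]C1CCC1` has its carbonyl group in C8 and O9, and C8 carries one hydrogen and a cyclobutyl group, a ring of four carbons. The right side holds one molecule, `C[B:1](C)[O:9][C@@H:8]([CH2:6][CH:5]=[O:2])C1CCC1`. In it C6 is a methylene link between C5 and C8, and the C6-C8 bond attaches the end carbon of the enolate to the former carbonyl carbon of the aldehyde. C5-O2 rises to a double bond, and C6-C5 drops to a single bond. C5 and O2 are the carbonyl group of the aldehyde end of the product. O9-C8 drops to a single bond, and C8 is a stereocentre, drawn with one defined configuration. O9 bears the dimethylboryl group through B1-O9, and O2 has no bond to boron. Both reaction energies are taken between the separate, relaxed molecules of the two sides, the reactant side's energy being taken off the product side's; a single level serves throughout, B3LYP-D3(BJ)/def2-SVP in the gas phase, for geometries and harmonic frequencies too; the class is one in which two molecules become one; ideal gases, 1 atm for each species, 298.15 K: so the free energies are defined; the entropy term is the step's change of entropy times minus the temperature, and entropy that is lost gives that term a plus sign. This step's reaction energy: -29.2 kcal/mol in electronic energy, -13.0 kcal/mol in free energy; the correction is +16.2 kcal/mol. Two molecules end as one, so free motion has turned into vibration: the entropy term alone comes to +13.6 kcal/mol; zero-point energy and thermal enthalpy account for the other +2.6 kcal/mol of the correction. Leaving the class aside and counting all 30,148 computed steps in which two molecules become one, none larger than 28 non-hydrogen atoms, the correction has a median of +18.1 kcal/mol, and four in five lie between +16.0 kcal/mol and +19.8 kcal/mol; a step of an unknown class can go by the rule by the count of molecules: add 18.1 kcal/mol to its electronic reaction energy, with a margin of 2.1 kcal/mol. The margin is too narrow for some kinds of joining, though, whose correction is only about 15 kcal/mol. In this one class 70 steps are counted: median correction +16.3 kcal/mol, four fifths of them between +15.0 kcal/mol and +16.9 kcal/mol; the step told here stands inside that range. The class's own rule puts the reaction energy in free energy of a further step of the class at its electronic reaction energy plus 16.3 kcal/mol, margin 1.3 kcal/mol (that range's widest reach from the median: at least four in five of the counted corrections are inside that margin); neither margin says how accurate a reaction energy is at this level: each measures the spread of the correction. Here the rule by the count of molecules yields -11.1 kcal/mol and the calculation -13.0 kcal/mol: a gap of 1.9 kcal/mol, inside that rule's margin of 2.1 kcal/mol. By the class's median, -29.2 kcal/mol plus 16.3 kcal/mol, the estimate for this step is -12.9 kcal/mol: a gap of 0.1 kcal/mol to the computed -13.0 kcal/mol, inside the class's margin of 1.3 kcal/mol; on this step the class's rule is the closer of the two.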